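What do the drawn structures say before any number is asked for? The hydroxy member is `C/[N:1]=[C:9](O)/[CH:7]=[CH:2]\C` and closes to `C[N:1]1[C:9](O)=[CH:7][CH:2]1C`; the amino member is `C/[N:1]=[C:9](N)/[CH:7]=[CH:2]\C` and closes to `C[N:1]1[C:9](N)=[CH:7][CH:2]1C`. In both, N1 and C2 each carry a methyl group, C7 carries only hydrogen, and C9 carries the group that varies. The C2-N1 bond forms and gives a ring of four atoms. C9-N1 drops to a single bond, C7-C2 drops to a single bond, and C9-C7 rises to a double bond. The varied group stands on C9. This atom takes no part in the new bond, but it is joined directly to N1, one end of it, and two of the changing bonds meet there.

What would one expect from that alone? The forecaster reasoned that the group on C9 is conjugated with the double bond to nitrogen in the open reactant. It thought the amino group the stronger donor, so that the amino reactant should be stabilized more. The forecaster argued that this stabilization would be fading at the transition state, and that nothing would yet replace it. The amino member should then pay a greater price on the climb, and the hydroxy member was expected to pass more easily.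

To test this one must know how the energies are counted: the level is ωB97M-V/def2-TZVP//B3LYP-D3(BJ)/def2-SVP in the gas phase and the energies are given in electronic energy, unless something else is named; a barrier is counted from the minimum at the reactant end of the path. For the two climbs the calculation gives a plain comparison: the barrier in electronic energy above the minimum at the reactant end of the path at ωB97M-V/def2-TZVP//B3LYP-D3(BJ)/def2-SVP in the gas phase of the hydroxy member and that of the amino member lie 0.6 kcal/mol apart, which counts as about the same. On the forecast: the blind forecast that the hydroxy member would have the lower barrier does not hold: the barrier in electronic energy above the minimum at the reactant end of the path at ωB97M-V/def2-TZVP//B3LYP-D3(BJ)/def2-SVP in the gas phase for the amino member, 48.6 kcal/mol, and that for the hydroxy member, 49.2 kcal/mol, are about the same.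

Does the geometry's own method tell anything else? For one member the calculation gives a 49.2 kcal/mol barrier in electronic energy above the minimum at the reactant end of the path at B3LYP-D3(BJ)/def2-SVP in the gas phase for the hydroxy member. For the other it gives a 48.6 kcal/mol barrier in electronic energy above the minimum at the reactant end of the path at B3LYP-D3(BJ)/def2-SVP in the gas phase for the amino member.

Where along the path does the saddle point stand? According to the calculation, the transition state is central in both members. What sits on the two atoms that join? Here a convention is needed: the bond orders are of Wiberg's kind, in the IAO basis and the charges are IAO charges, at B3LYP-D3(BJ)/def2-SVP. By that measure the calculation finds that the two members are about the same in the charge on C2 and the charge on N1, all at the transition state.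

And where does the step end? By the calculation, the reaction energy in electronic energy between the minima at the two ends of the path at ωB97M-V/def2-TZVP//B3LYP-D3(BJ)/def2-SVP in the gas phase for the amino member, 19.1 kcal/mol, and that for the hydroxy member, 19.7 kcal/mol, are about the same.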